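In `COC(=O)O[C:9]1=[C:6](C(F)(F)F)[C@H:7]2CC[C@@H:5]1[C:4]2=[O:1]>>COC(=O)O[C:9]1=[CH:5]CC[CH:7]=[C:6]1C(F)(F)F.[C-:4]#[O+:1]`, the bonds that have to go are C7-C4 and C5-C4. As drawn, from left to right, this step is a cheletropic loss of carbon monoxide from a cyclic ketone to a diene.

The reactant `COC(=O)O[C:9]1=[C:6](C(F)(F)F)[C@H:7]2CC[C@@H:5]1[C:4]2=[O:1]` is a bridged bicyclic ketone. Its carbonyl carbon, C4, forms a one-atom bridge between the ring-junction carbons C5 and C7, and each of these two carbons carries one hydrogen. A second bridge is the double bond C6-C9, and the third is a pair of methylene groups. C9 carries the oxygen of a methyl carbonate group and is bonded to C5, while C6 carries a trifluoromethyl group and is bonded to C7.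

The right-hand side holds two molecules. The ring product `COC(=O)OC1=CCCC=C1C(F)(F)F` is a six-membered carbon ring with no bridge, and its two double bonds are linked by a single bond. The other product, `[C-:4]#[O+:1]`, is carbon monoxide, made up of C4 and O1 and drawn with a negative formal charge on carbon and a positive one on oxygen.

No bond on the right joins two atoms that were unbonded on the left. C7-C6 rises to a double bond, and so does C9-C5. C6-C9 drops to a single bond and is the link between those two new double bonds. C4-O1, a double bond in the ketone, rises to a triple bond. C5 and C7 are stereocentres as drawn on the left, and both are alkene carbons on the right.

Energies, geometries and harmonic frequencies alike come from B3LYP-D3(BJ)/def2-SVP, gas phase; in this class one molecule becomes two; each reaction energy is the difference between the separate, relaxed molecules of the two sides: what the product side has, less what the reactant side has; each species counts as an ideal gas at 1 atm, 298.15 K. This step's reaction energy: 10.8 kcal/mol in electronic energy, -3.9 kcal/mol in free energy; the correction is -14.7 kcal/mol. -11.9 kcal/mol is the entropy term by itself: splitting one molecule into two trades vibration for translation and rotation; the remaining -2.8 kcal/mol of the correction comes from zero-point energy and thermal enthalpy. Whatever the class, over 8,144 computed steps in which one molecule becomes two, the largest with 24 non-hydrogen atoms, the corrections centre on a median of -15.1 kcal/mol, with four in five between -17.1 kcal/mol and -13.3 kcal/mol; without a class to go by, the estimate is the electronic reaction energy less 15.1 kcal/mol, give or take 2.0 kcal/mol. That margin comes from the steps counted, most of which lose a small molecule, and does not hold for every class: many steps that split a molecule take off about 18 kcal/mol. Narrowed to this class (454 counted steps) the median correction is -14.8 kcal/mol and four in five fall between -15.3 kcal/mol and -14.1 kcal/mol; this step's own correction lies inside that range. The reaction energy in free energy of a further step of this class is estimated by its electronic reaction energy less 14.8 kcal/mol, the margin being 0.7 kcal/mol (how far that range reaches from its median); the two margins come from how far the corrections scatter; the error of the level itself is in neither. On this step, by the count of molecules alone, 10.8 kcal/mol less 15.1 kcal/mol gives -4.3 kcal/mol, 0.4 kcal/mol from the computed -3.9 kcal/mol: inside the count's margin of 2.0 kcal/mol. With the class's median instead, 10.8 kcal/mol less 14.8 kcal/mol makes -4.0 kcal/mol, 0.1 kcal/mol away from the computed -3.9 kcal/mol, inside the class's margin of 0.7 kcal/mol; the nearer estimate is the class's.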